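The bonds to be made and broken stand in the reaction `[H]/N=[CH:9]\[NH:3]/[C:7](C)=[CH:4]/O>>[H]/N=[CH:9]\[C@H:4](O)/[C:7](C)=[N:3]/[H]`: C4-C9 forms and N3-C9 breaks. A class means here the same pattern of bonds that form, break or change their order, between the same elements; its members are steps of two public data sets, computed anew. The reactant is an open chain with no ring as drawn. At one end stands an imine unit: its nitrogen carries one hydrogen and is double-bonded to C9. C9 carries one hydrogen of its own and is joined by a single bond to N3. N3 carries one hydrogen and links C9 to C7. C7 carries a methyl group and is double-bonded to C4. C4, at the other end of the chain, carries one hydrogen and a hydroxyl group, and the C7-C4 unit with that hydroxyl group is an enol.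

In this step C9 exchanges its partner N3 for C4: N3-C9 breaks and C4-C9 forms. In the same step N3-C7 rises to a double bond and C7-C4 drops to a single bond. No hydrogen changes its atom, and the imine unit on C9 is carried across whole. At the saddle point the reacting atoms N3, C7, C4 and C9 form a ring of four atoms.

The product is again an open chain, and what is new in it is the bond C4-C9 and the double bond N3-C7. C4 is now a saturated carbon bearing hydrogen, hydroxyl, C7 and C9, and it is drawn with a defined configuration. C7 bears the methyl group, and N3 bears one hydrogen and is bonded to C7 alone.

Counted from the minimum at the reactant end of the path: electronic energies, gas phase, geometries from B3LYP-D3(BJ)/def2-SVP throughout. At M06-2X/def2-TZVP this step's barrier is 68.3 kcal/mol, at ωB97M-V/def2-TZVP 66.8 kcal/mol: a move by -1.5 kcal/mol. Over 196 steps of the class, computed alike, that change has a median of -1.6 kcal/mol; its middle eight tenths run from -2.2 kcal/mol to 0.0 kcal/mol: this step lies inside that span. The barrier at M06-2X/def2-TZVP with the class's median added came within 1.6 kcal/mol of the barrier at ωB97M-V/def2-TZVP in eight of ten or more of these steps: allow for as much on a next step of the class. For this step the sum is 66.7 kcal/mol and the barrier at ωB97M-V/def2-TZVP 66.8 kcal/mol: 0.1 kcal/mol apart, within the allowance; without the median added the miss is 1.5 kcal/mol; this step is one of the 196 steps counted.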